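`O=[N+]([O-])[C@H]1[C@H](C(F)(F)F)[C@@H:2]2[CH:7]=[CH:6][C@H:8]1[C:3](=O)[O:5]2`

Two groups stand beside the reacting atoms of this molecule. The ring carbon bonded to C8 carries a nitro group, and the ring carbon bonded to C2 carries a trifluoromethyl group. C8 bears the carbonyl carbon C3, C2 bears the oxygen O5, and C3 and O5 are bonded to each other, so a lactone bridge of two atoms spans the carbocycle. That carbocycle is a six-membered ring with one double bond, between C6 and C7. The step as drawn is `O=[N+]([O-])[C@H]1[C@H](C(F)(F)F)[C@@H:2]2[CH:7]=[CH:6][C@H:8]1[C:3](=O)[O:5]2>>O=[C:3]=[O:5].O=[N+]([O-])[C@H]1[C@H](C(F)(F)F)[CH:2]=[CH:7][CH:6]=[CH:8]1`.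

As drawn, from left to right, this step is a retro-Diels-Alder loss of carbon dioxide from the bicyclic adduct of a 2-pyrone and an alkene.

C8-C3 and C2-O5 break, and the bridge leaves as carbon dioxide, in which O5-C3 rises to a double bond. In the ring, C6-C7 drops to a single bond, while C7-C2 and C8-C6 each rise to a double bond. The nitro and trifluoromethyl groups stay on the ring.

The forecaster reasoned that this loss should be thermally accessible, because the departing carbon dioxide would be exceptionally stable and the ring would gain conjugation. The forecaster judged that the two substituents would take no part in that conjugation. It reasoned that they would raise the barrier only slightly. The forecaster expected a clearly exothermic reaction, because carbon dioxide formation and conjugation should outweigh the two broken single bonds.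

The first energy to ask for is the barrier. Unless something else is named, barriers are counted from the reactant at its lowest located minimum and given in electronic energy, in the gas phase, at ωB97M-V/def2-TZVP//B3LYP-D3(BJ)/def2-SVP. The calculation gives a 39.6 kcal/mol barrier above the reactant at its lowest located minimum, in electronic energy at ωB97M-V/def2-TZVP//B3LYP-D3(BJ)/def2-SVP in the gas phase. The blind forecast of 33.0 kcal/mol for the barrier in electronic energy above the reactant at its lowest located minimum at ωB97M-V/def2-TZVP//B3LYP-D3(BJ)/def2-SVP in the gas phase proved 6.6 kcal/mol too low.

The reactant is a single molecule, so no complex of two partners enters the count. A starting point of its own is the minimum at the reactant end of the path, and from there the calculation arrives at a 39.6 kcal/mol barrier above the minimum at the reactant end of the path, in electronic energy at ωB97M-V/def2-TZVP//B3LYP-D3(BJ)/def2-SVP in the gas phase.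

Turning to the level of theory, with the saddle point and the minima on both sides kept as optimised at B3LYP-D3(BJ)/def2-SVP, the barrier in electronic energy above the reactant at its lowest located minimum in the gas phase comes to 33.0 kcal/mol at B3LYP-D3(BJ)/def2-SVP, 32.3 kcal/mol at B3LYP-D3(BJ)/6-31G(d), 41.8 kcal/mol at M06-2X/6-31G(d), 37.3 kcal/mol at ωB97X-D/6-311+G(d,p) and 39.6 kcal/mol at ωB97M-V/def2-TZVP. Taken one at a time, in electronic energy in the gas phase, the change from B3LYP-D3(BJ)/def2-SVP to B3LYP-D3(BJ)/6-31G(d)//B3LYP-D3(BJ)/def2-SVP moves the barrier, counted from the reactant at its lowest located minimum, by 0.7 kcal/mol: the two values count as about the same. Next, in electronic energy in the gas phase, the change from B3LYP-D3(BJ)/def2-SVP to M06-2X/6-31G(d)//B3LYP-D3(BJ)/def2-SVP raises the barrier, counted from the reactant at its lowest located minimum, by 8.8 kcal/mol. Then, in electronic energy in the gas phase, the change from B3LYP-D3(BJ)/def2-SVP to ωB97X-D/6-311+G(d,p)//B3LYP-D3(BJ)/def2-SVP raises the barrier, counted from the reactant at its lowest located minimum, by 4.3 kcal/mol.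

There remains the place where the step leads. The path ends with a -9.0 kcal/mol reaction energy between the minima at the two ends of the path, in electronic energy at ωB97M-V/def2-TZVP//B3LYP-D3(BJ)/def2-SVP in the gas phase. The same path shows a -11.9 kcal/mol reaction energy between the minima at the two ends of the path, in electronic energy at B3LYP-D3(BJ)/def2-SVP in the gas phase. The products, once apart, come to a -5.1 kcal/mol reaction energy between the separate, relaxed molecules of the two sides, in electronic energy at ωB97M-V/def2-TZVP//B3LYP-D3(BJ)/def2-SVP in the gas phase. The blind forecast of -17.0 kcal/mol for the reaction energy in electronic energy between the separate, relaxed molecules of the two sides at ωB97M-V/def2-TZVP//B3LYP-D3(BJ)/def2-SVP in the gas phase proved 11.9 kcal/mol too low.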